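The question is how far the barrier of the step `[CH:1]#[N+:6][NH-:9].C[C:8](C1CCC1)=[CH2:7]>>C[C@:8]1(C2CCC2)[NH:9][N:6]=[CH:1][CH2:7]1` differs from one level of theory to another, with the structures kept as they were optimised.

The ring in which the bonds change has five atoms at the saddle point: C1, N6, N9, C8 and C7. In `[CH:1]#[N+:6][NH-:9]`, C1 carries one hydrogen and a triple bond to N6, N6 bears the positive formal charge, and N9 bears the negative formal charge and one hydrogen. In `[CH2:7]=[C:8](C)C1CCC1`, C7 is the methylene end of the double bond, and C8 carries a methyl group and a cyclobutyl group. The new bond C1-C7 joins carbon to carbon, and the new bond N9-C8 closes the ring of `C[C@@:8]1(C2CCC2)[CH2:7][CH:1]=[N:6][NH:9]1`. C7-C8 drops to a single bond. C1-N6 is drawn triple on the left and double on the right.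

The step drawn here, read from left to right, is a 1,3-dipolar cycloaddition of a nitrile imine to an alkene.

The saddle point and the minima on both sides were optimised at B3LYP-D3(BJ)/def2-SVP, and each further level is a single point on those structures. What does each further level do to the barrier? How high is the barrier at each level, and what reaction energy goes with it? Here the level is B3LYP-D3(BJ)/def2-SVP in the gas phase, energies are told in electronic energy and a barrier is measured from the separated molecules, save where something else is named.

Take the shifts first, beginning with the two levels that keep the basis set of the optimisation. In electronic energy in the gas phase, the change from B3LYP-D3(BJ)/def2-SVP to B3LYP/def2-SVP//B3LYP-D3(BJ)/def2-SVP raises the barrier, counted from the separated molecules, by 6.5 kcal/mol. The second of these two levels uses another functional. In electronic energy in the gas phase, the change from B3LYP-D3(BJ)/def2-SVP to ωB97X-D/def2-SVP//B3LYP-D3(BJ)/def2-SVP raises the barrier, counted from the separated molecules, by 2.9 kcal/mol. Two levels remain, and each of them changes functional and basis set at once. In electronic energy in the gas phase, the change from B3LYP-D3(BJ)/def2-SVP to M06-2X/def2-TZVP//B3LYP-D3(BJ)/def2-SVP raises the barrier, counted from the separated molecules, by 5.5 kcal/mol. The last level changes both as well. In electronic energy in the gas phase, the change from B3LYP-D3(BJ)/def2-SVP to ωB97M-V/def2-TZVP//B3LYP-D3(BJ)/def2-SVP raises the barrier, counted from the separated molecules, by 4.0 kcal/mol.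

Now the barriers themselves, in the same order of levels. The reference is a barrier of 5.0 kcal/mol above the separated molecules, in electronic energy at B3LYP-D3(BJ)/def2-SVP in the gas phase. Next comes a barrier of 11.5 kcal/mol above the separated molecules, in electronic energy at B3LYP/def2-SVP//B3LYP-D3(BJ)/def2-SVP in the gas phase, and then a barrier of 7.9 kcal/mol above the separated molecules, in electronic energy at ωB97X-D/def2-SVP//B3LYP-D3(BJ)/def2-SVP in the gas phase. The pair that changes the basis set yields a barrier of 10.5 kcal/mol above the separated molecules, in electronic energy at M06-2X/def2-TZVP//B3LYP-D3(BJ)/def2-SVP in the gas phase, and then a barrier of 9.0 kcal/mol above the separated molecules, in electronic energy at ωB97M-V/def2-TZVP//B3LYP-D3(BJ)/def2-SVP in the gas phase.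

There remains the energy of the whole step, from the two reactants to the product, again in the same order of levels. The reference here is a reaction energy that comes to -64.4 kcal/mol between the separate, relaxed molecules of the two sides, in electronic energy at B3LYP-D3(BJ)/def2-SVP in the gas phase. Next comes a reaction energy that comes to -57.8 kcal/mol between the separate, relaxed molecules of the two sides, in electronic energy at B3LYP/def2-SVP//B3LYP-D3(BJ)/def2-SVP in the gas phase, and then a reaction energy that comes to -73.5 kcal/mol between the separate, relaxed molecules of the two sides, in electronic energy at ωB97X-D/def2-SVP//B3LYP-D3(BJ)/def2-SVP in the gas phase. The pair that changes the basis set yields a reaction energy that comes to -66.2 kcal/mol between the separate, relaxed molecules of the two sides, in electronic energy at M06-2X/def2-TZVP//B3LYP-D3(BJ)/def2-SVP in the gas phase, and then a reaction energy that comes to -69.5 kcal/mol between the separate, relaxed molecules of the two sides, in electronic energy at ωB97M-V/def2-TZVP//B3LYP-D3(BJ)/def2-SVP in the gas phase.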